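The reaction as drawn is `c1ccc(c(C(/[CH:2]=[CH:5]/c2c3c(cccc3)ccc2)=O)c1OC)OC.[cH:6]1[cH:8][cH:4]o[cH:9]1>>[CH:6]1[C@H:9]2O[C@H:4]([C@@H:2]([C@H:5]2c2c3c(ccc2)cccc3)C(=O)c2c(cccc2OC)OC)[CH:8]=1`. On the left stands the substrate, a ketone whose carbonyl carbon bears a benzene ring with methoxy groups at both positions next to the point of attachment. The other side of the carbonyl carries the alkene C2-C5, and C5 bears a naphthyl group. The furan is a five-membered ring of one oxygen and four carbons. Its oxygen is bonded to C9 and C4, and the carbon chain of the ring runs from C9 through C6 and C8 to C4. Two bonds form, C5-C9 and C2-C4. In the product C2-C5 drops to a single bond, C9-C6 and C8-C4 drop to single bonds, and C6-C8 rises to a double bond. The oxygen of the product bridges C9 and C4 across the new carbon ring.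

The drawing shows a Diels-Alder reaction.

How high is the barrier, and how long are the two new bonds at the transition state? The forecaster saw the drawings, the bonds that change, the method and the questions, and no number. The forecaster reasoned that the furan would give up its aromatic stabilisation during the addition. The forecaster judged the enone double bond to be only moderately activated by its single ketone. The forecaster expected the two ortho methoxy groups to weaken that activation further by twisting the aryl ring out of the carbonyl plane. The forecaster thought the enone would remain a reasonable acceptor. The forecaster expected conjugation between the naphthyl group and the alkene to be partly lost at the transition state. The forecaster concluded that the aryl substituent on C5 would raise the barrier above that of a simple furan and vinyl ketone pair. For the geometry, the forecaster reasoned that the ketone would polarise the alkene and make C5 the electrophilic end. The forecaster expected electron flow from C9 into C5 and expected C5-C9 to be the more advanced bond. The forecaster also expected negative charge to build on C2 and into the carbonyl group. The forecaster expected C2-C4 to be clearly less advanced and clearly longer.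

The energies and coordinates were taken from a neural network potential named OrbMol v2. The potential was fitted to ωB97M-V with def2-TZVPD. A small network trained on like steps at the potential's target DFT level corrected geometries and energies alike. Barriers are counted from the complex of the two partners, as gas-phase electronic energy.

For the step as drawn, the computation yields an activation barrier of 26.3 kcal/mol. The blind forecast of 27.0 kcal/mol for the barrier ended up 0.7 kcal/mol too high. The overall step has a -3.0 kcal/mol reaction energy from one end of the path to the other. One conformer and arrangement of the partners was followed, and a lower one is not ruled out.

Next come the bonds. Charges and Wiberg bond orders were taken from GFN2-xTB. The alkene of the substrate appears with a bond order of 1.38 for C2-C5 at the saddle point. The furan ring contributes a bond order of 1.29 for C9-C6, a bond order of 1.56 for C6-C8 and a bond order of 1.30 for C8-C4. The new bonds in the product have C5-C9 measuring 1.57 Å at the path's end and a C2-C4 distance of 1.57 Å at the path's end. The new bond at C5 comes with a bond order of 0.38 for C5-C9 in the transition structure and a C5-C9 distance of 2.08 Å at the transition state. The forecast of 2.08 Å for C5-C9 turned out right to the printed digit. For the new bond at C2, the structure has a bond order of 0.34 for C2-C4 and a C2-C4 distance of 2.14 Å in the transition structure. The forecast of 2.42 Å for C2-C4 was 0.28 Å too long. The carbonyl group on the alkene lies away from the diene (exo), and the other approach is not told here.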